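`C[S@+:4]([CH2-:8])[CH2:7][CH:6](c1ccco1)c1ccco1`

Two furan rings sit on C6, each joined through the ring carbon next to its oxygen, and C6 also carries a single hydrogen, H6, and the methylene carbon C7, in the step `C[S@+:4]([CH2-:8])[CH2:7][CH:6](c1ccco1)c1ccco1>>C[S:4][CH3:8].c1coc([C:6](c2ccco2)=[CH2:7])c1`. As drawn, from left to right, this step is an alpha',beta elimination of a free sulfonium ylide over five centres, the ylide carbon taking the beta hydrogen, giving an alkene and a sulfide. The starting molecule `[CH2-:8][S@@+:4](C)[CH2:7][CH:6](c1ccco1)c1ccco1` holds both of its formal charges within one structure: plus on S4, minus on C8. S4 bears three different carbon groups, namely a methyl group, the negatively charged methylene carbon C8, and C7, and the sulfur is drawn with a defined configuration. C7 links S4 to C6. The atoms C8, S4, C7 and C6 therefore lie in a chain, with the ylide carbon at one end and the carbon bearing H6 at the other. Three drawn bonds change: H6-C8 forms, H6-C6 breaks, and C7-S4 breaks. At the saddle point the reacting atoms form a ring of five atoms. C6-C7 rises to a double bond, giving the alkene `[CH2:7]=[C:6](c1ccco1)c1ccco1`, in which C7 is a terminal methylene carbon and C6 bears the two furan rings. C8, now holding the former H6, is a methyl carbon of the neutral sulfide `C[S:4][CH3:8]`, where S4 bears two methyl groups and no formal charge. Geometries from B3LYP-D3(BJ)/def2-SVP; on them electronic energies in the gas phase, barriers from the reactant at its lowest located minimum. +0.6 kcal/mol: by so much this step's barrier moves from M06-2X/def2-TZVP, 9.0 kcal/mol, to ωB97M-V/def2-TZVP, 9.6 kcal/mol. In its class the 62 steps computed alike have a median move of +1.0 kcal/mol; eight of ten moves range from +0.7 kcal/mol to +1.2 kcal/mol: this step lies under the lower end of that span. For a next step of this class computed alike, add the class's median to its barrier at M06-2X/def2-TZVP and allow 0.3 kcal/mol either way for the barrier at ωB97M-V/def2-TZVP: among the steps counted the allowance covered eight of ten or more. If nothing is added, this step's barrier at M06-2X/def2-TZVP is 0.6 kcal/mol off the one at ωB97M-V/def2-TZVP; adding the median gives 10.0 kcal/mol and leaves 0.4 kcal/mol: outside the allowance. This step belongs to the 62 steps counted.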